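Study notes on one step. The forecaster could see the structures, the bonds that change, the level, the medium and what was asked; it could see no number of the calculation.

The step as drawn: `C1CC[S:2]C1.C1CC[CH:7]([Br:8])C1>>C1CC[S+:2]([CH:7]2CCCC2)C1.[Br-:8]`. The step drawn here, read from left to right, is a bimolecular alkylation of a sulfide by an alkyl halide to a sulfonium salt. Partner A is `C1CC[S:2]C1`, which bears S2, and partner B is `[Br:8][CH:7]1CCCC1`, which bears C7 and Br8.

Both reactants are five-membered rings. S2 is bonded to two ring carbons in partner A, and C7 bears Br8 in partner B. S2-C7 forms and C7-Br8 breaks, which leaves S2 with three carbon neighbours and a formal positive charge, and Br8 as bromide.

From the structures the forecaster pictured S2 reaching C7 from the side opposite Br8. S2 was thought to be a neutral, moderately soft nucleophile whose ring should do little to hinder attack. The two ring methylene groups next to C7 should flank the backside approach and raise the barrier. Bromide should partly compensate as a good leaving group. The forecaster inferred one figure for the barrier from these effects. It reasoned that C7-Br8 would stretch well beyond its equilibrium value and that S2-C7 would still be some way from its final length. The forecaster argued that the dielectric would stabilize the ionic products, mistakenly counting this toward a later transition state when by the Hammond postulate it favours an earlier one, and that the flanking groups would push the arrangement toward the product side. It concluded that the transition state should lie past the midpoint, and so be late.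

Now the calculation. It locates a saddle point with a single imaginary frequency of 282i cm-1, and the path has a single stage. Of the stretching of the two forming and breaking bonds in the imaginary mode, S2-C7 makes up 55%. The optimised structure has an angle S2-C7-Br8 of 153° at the transition state.

Start with the breaking bond. The path opens with C7-Br8 at 2.03 Å at the reactant end of the path, and the saddle point has C7-Br8 at 2.71 Å at the transition state. The forecast of 2.55 Å for C7-Br8 is 0.16 Å shorter than the calculated value.

Then the forming bond, read from the far end. The path ends with S2-C7 at 1.84 Å at the product end of the path, and the saddle point has S2-C7 at 2.75 Å at the transition state. The forecast of 2.40 Å for S2-C7 is 0.35 Å shorter than the calculated value.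

Next, the bonding itself, where by bond order is meant the Wiberg bond order in the IAO basis, by charge the IAO charge. The saddle point carries a bond order of 0.25 for S2-C7 at the transition state and a bond order of 0.36 for C7-Br8. S2-C7 has made 27% of its change in bond order, and C7-Br8 has made 61% of its change in bond order. The two forming and breaking bonds have made 44% of their change in bond order on average, alongside a synchronicity of 0.61 at the transition state. The blind forecast that the transition state would be late does not hold: the transition state is central.

Charges next, atom by atom. Bromine enters with a charge of -0.19 e on Br8 at the reactant end of the path, and the saddle point has a charge of -0.72 e on Br8 at the transition state. The sulfur end shows a charge of -0.03 e on S2 at the reactant end of the path, then a charge of 0.12 e on S2 at the transition state. The carbon between them shows a charge of -0.08 e on C7 at the reactant end of the path, then a charge of 0.09 e on C7 at the transition state. Between the partners, partner A has given up 0.21 e of charge at the transition state, and partner B has taken up 0.21 e of charge at the transition state.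

Now the energies. Energies are given in electronic energy at B3LYP-D3(BJ)/ma-def2-SVP (with p functions on hydrogen) in a conductor-like polarizable continuum model of acetonitrile, unless something else is named, and a barrier is counted from the complex of the two partners; the geometries were optimised in that medium too.

The frontier orbitals belong here too. The calculation has the HOMO of partner A at -6.2 eV and the LUMO of partner B at -0.6 eV. The gap from the HOMO of partner B to the LUMO of partner A, 8.0 eV, is larger than the gap from the HOMO of partner A to the LUMO of partner B, 5.6 eV.

For the whole step there is a -10.9 kcal/mol reaction energy in electronic energy between the minima at the two ends of the path at B3LYP-D3(BJ)/ma-def2-SVP (with p functions on hydrogen) in a conductor-like polarizable continuum model of acetonitrile.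

Then the cost of reaching the saddle point, partner by partner: the electronic distortion energy of partner B at B3LYP-D3(BJ)/ma-def2-SVP (with p functions on hydrogen) in a conductor-like polarizable continuum model of acetonitrile, 19.2 kcal/mol, is larger than that of partner A, 0.1 kcal/mol.

Opposite that stands an electronic interaction energy of -9.7 kcal/mol between the two distorted partners at the transition state at B3LYP-D3(BJ)/ma-def2-SVP (with p functions on hydrogen) in a conductor-like polarizable continuum model of acetonitrile.

Last comes the climb itself, with a barrier in electronic energy above the complex of the two partners at B3LYP-D3(BJ)/ma-def2-SVP (with p functions on hydrogen) in a conductor-like polarizable continuum model of acetonitrile that comes to 14.0 kcal/mol. The blind forecast of 28.0 kcal/mol for the barrier in electronic energy above the complex of the two partners at B3LYP-D3(BJ)/ma-def2-SVP (with p functions on hydrogen) in a conductor-like polarizable continuum model of acetonitrile lies 14.0 kcal/mol over the calculated value.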